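`C[C:6](=[O:1])[O:7][CH2:9][C@H:5](C)c1ccc([N+](=O)[O-])cc1`

The ring in which the bonds change has six atoms at the saddle point: H5, O1, C6, O7, C9 and C5. Which molecule do they come from, and where do they end up? The drawing answers that: `C[C:6](=[O:1])[O:7][CH2:9][C@H:5](C)c1ccc([N+](=O)[O-])cc1>>C[C:6]([OH:1])=[O:7].C[C:5](c1ccc([N+](=O)[O-])cc1)=[CH2:9]`. The step drawn here, read from left to right, is an ester pyrolysis (syn elimination of an acid from a carboxylic or carbonic ester).

What has to be read off the drawing before any energy is asked for? On the left, C5 carries H5, a methyl group and the nitrophenyl ring, and C9 joins C5 to O7 of the ester group. On the right, the former H5 stands on O1 in the acid, and C5 and C9 are the two ends of an alkene. H5-O1 forms, H5-C5 breaks and C9-O7 breaks. C5-C9 rises to a double bond, O7-C6 rises to a double bond, and C6-O1 drops to a single bond.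

A drawing carries no energy. The saddle point and the minima on both sides were optimised at B3LYP-D3(BJ)/def2-SVP, and every other level here is a single point on those geometries. Three things stay open. How high is the barrier at that level? What do the other levels give for it? And how far does each of them lie from the geometry's own level?

Unless something else is named, an energy here is an electronic energy at B3LYP-D3(BJ)/def2-SVP in the gas phase, and a barrier is counted from the reactant at its lowest located minimum. For the climb from the ester to the saddle point, the calculation gives a barrier of 44.9 kcal/mol at B3LYP-D3(BJ)/def2-SVP in the gas phase, in electronic energy, above the reactant at its lowest located minimum. One level is one number; what do the others give? The first single point brings a barrier of 53.8 kcal/mol at M06-2X/6-31G(d)//B3LYP-D3(BJ)/def2-SVP in the gas phase, in electronic energy, above the reactant at its lowest located minimum. The second brings a barrier of 49.9 kcal/mol at ωB97M-V/def2-TZVP//B3LYP-D3(BJ)/def2-SVP in the gas phase, in electronic energy, above the reactant at its lowest located minimum.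

Now the other end of the path. What lies between the ester and the two separate products? The calculation has a reaction energy of 16.8 kcal/mol at B3LYP-D3(BJ)/def2-SVP in the gas phase, in electronic energy, between the separate, relaxed molecules of the two sides. The same question put to the next level returns a reaction energy of 21.9 kcal/mol at M06-2X/6-31G(d)//B3LYP-D3(BJ)/def2-SVP in the gas phase, in electronic energy, between the separate, relaxed molecules of the two sides. Put to the last, it returns a reaction energy of 15.2 kcal/mol at ωB97M-V/def2-TZVP//B3LYP-D3(BJ)/def2-SVP in the gas phase, in electronic energy, between the separate, relaxed molecules of the two sides.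

A careful reader still wants each distance from the geometry's own level as a number of its own, in the same order of levels, for the barrier. From B3LYP-D3(BJ)/def2-SVP to M06-2X/6-31G(d)//B3LYP-D3(BJ)/def2-SVP the barrier, counted from the reactant at its lowest located minimum, rises by 8.9 kcal/mol; both barriers are in electronic energy in the gas phase. For the other single point, from B3LYP-D3(BJ)/def2-SVP to ωB97M-V/def2-TZVP//B3LYP-D3(BJ)/def2-SVP the barrier, counted from the reactant at its lowest located minimum, rises by 5.0 kcal/mol; both barriers are in electronic energy in the gas phase.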